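I start where the forecaster started. It had the structures, the bonds that change, the level and the medium. It had no number of the calculation. So I look at the drawing: `C/[CH:8]=[CH:3]/[CH:10]=[CH:4]\[CH:5]=[CH:2]/[CH2:1]c1ccccc1>>C[CH2:8]\[CH:3]=[CH:10]/[CH:4]=[CH:5]\[CH:2]=[CH:1]\c1ccccc1`.

The step drawn here, read from left to right, is a [1,7]-sigmatropic hydrogen shift.

I read the atoms off one by one. H1 sits on C1, the carbon that carries the phenyl ring. C8 carries the methyl group and stands at the other end of the chain. I walk that chain from C1 through C2, C5, C4, C10 and C3 to C8. Three double bonds lie in it: C2-C5, C4-C10 and C3-C8. H1-C1 breaks and H1-C8 forms. C1-C2, C5-C4 and C10-C3 each rise to a double bond. C2-C5, C4-C10 and C3-C8 each drop to a single bond.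

Now the forecaster's line of thought, which I retell and keep apart from the numbers. The chain would have to coil so that H1 could bridge C1 and C8. The two inner cis double bonds should suit that coil. The forecaster thought that fixing the open chain in that shape would cost entropy. The ring should weaken the bond from H1 to C1 and make it cheaper to stretch. The methyl group should make C8 a slightly poorer hydrogen acceptor. The forecaster reasoned that the step would run downhill, with the new double bond at C1 conjugated with the ring. The forecaster concluded that the transition state would be central. It expected H1-C1 to be somewhat shorter than H1-C8 there. The forecaster guessed a value for the barrier and for each of these two lengths.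

I want three things from the calculation: the height, the two lengths, the balance at the top. Height comes first. Unless something else is named, an energy here is a free energy (harmonic, 1 atm) at PBE0-D3(BJ)/def2-SVP on geometries from B3LYP-D3(BJ)/def2-SVP in the gas phase, and a barrier is counted from the reactant at its lowest located minimum. The calculation gives a barrier in free energy (harmonic, 1 atm) above the reactant at its lowest located minimum at PBE0-D3(BJ)/def2-SVP//B3LYP-D3(BJ)/def2-SVP in the gas phase that comes to 17.8 kcal/mol. The blind forecast of 24.0 kcal/mol for the barrier in free energy (harmonic, 1 atm) above the reactant at its lowest located minimum at PBE0-D3(BJ)/def2-SVP//B3LYP-D3(BJ)/def2-SVP in the gas phase came out 6.2 kcal/mol too high. The path runs in one stage.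

On to the lengths, starting with the bond that breaks. The computed path opens with H1-C1 at 1.11 Å at the reactant end of the path. The optimised saddle structure then has H1-C1 at 1.34 Å at the transition state. The forecast of 1.42 Å for H1-C1 came out 0.08 Å too long, which counts as a hit.

Now the bond that forms. The path closes with H1-C8 at 1.11 Å at the product end of the path. The same bond appears with H1-C8 at 1.38 Å at the transition state. The forecast of 1.50 Å for H1-C8 came out 0.12 Å too long.

That leaves the balance at the top, and for it I need electrons as well as distances. Bond orders are Wiberg bond orders in the IAO basis and charges are IAO charges, at B3LYP-D3(BJ)/def2-SVP. Around the moving hydrogen I find an H1-C1 bond order of 0.46 at the transition state and an H1-C8 bond order of 0.42. Along the chain I find a C1-C2 bond order of 1.28, a C5-C4 bond order of 1.38 and a C10-C3 bond order of 1.43. The other three chain bonds carry a C2-C5 bond order of 1.50, a C4-C10 bond order of 1.44 and a C3-C8 bond order of 1.36.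

I check the charges in pairs. The hydrogen itself has a charge of 0.13 e on H1 at the reactant end of the path and a charge of 0.16 e on H1 at the transition state. The carbon it leaves has a charge of -0.24 e on C1 at the reactant end of the path and a charge of -0.19 e on C1 at the transition state. The carbon it reaches has a charge of -0.11 e on C8 at the reactant end of the path and a charge of -0.16 e on C8 at the transition state.

Now I count progress. H1-C1 stands at 50% of its change in bond order, and H1-C8 stands at 46% of its change in bond order. The two forming and breaking bonds have made 48% of their change in bond order on average. H1-C1 and H1-C8 are about equally far along at the transition state. The two bonds also show a synchronicity of 0.95 at the transition state. The blind forecast that the transition state would be central holds: the saddle point is central. On the same geometries the more reliable ωB97M-V/def2-TZVP puts this step's barrier 8.6 kcal/mol higher than PBE0-D3(BJ)/def2-SVP does.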